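`Brc1cc2cc(Cn3ccnc3)oc2[c:2]([Br:1])c1.[Cu:6]<-1([N:4]2CCCC2=[O:3])<-[NH](C)CC[NH:5]1C`

I begin with the organic partner, a benzofuran with a bromine on each of two carbons of its benzene ring and an imidazolylmethyl arm on its furan ring. My attention goes to C2-Br1. C2 sits on the benzene ring, bonded to the ring carbon that carries the furan oxygen. Here is the step, this dibromobenzofuran meeting a copper lactam complex: `Brc1cc2cc(Cn3ccnc3)oc2[c:2]([Br:1])c1.[Cu:6]<-1([N:4]2CCCC2=[O:3])<-[NH](C)CC[NH:5]1C>>[Cu:6]<-1([Br:1])([N:4]2C(CCC2)=[O:3])(<-[NH:5](C)CC[NH]1C)[c:2]1c2oc(Cn3cncc3)cc2cc(c1)Br`

The source of both energies and geometries is the neural network potential OrbMol v2. Now I read the metal. At the start Cu6 bears dimethylethylenediamine and a deprotonated pyrrolidinone. O3 is the carbonyl oxygen of that lactam ring, and H5 sits on an amine nitrogen of the diamine. The two drawn molecules form a single complex at the start. As the drawing has it, Cu6-C2 and Cu6-Br1 form while C2-Br1 breaks. What happens here is the cleavage of an aryl-halogen bond at a neutral copper complex, an oxidative addition.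

I have questions the drawing leaves open. Is the aryl halide already held by Cu6? At the start the aryl halide lies beside the complex and is not bound to Cu6, so the barrier holds its whole approach. Which spin state am I on? The complex was computed as a singlet throughout.

How far has the carbon-bromine bond gone along the path? C2-Br1 runs from 1.89 Å at the start to 2.19 Å at the transition state and to 3.03 Å at the end. How firmly does copper hold the two atoms it gains? Cu6-C2 goes from 2.04 Å at the saddle to 1.89 Å at the end. Cu6-Br1 is 2.38 Å in the transition state and 2.35 Å at the end. What shape do these atoms make around the metal? At the saddle point the angle C2-Cu6-Br1 is 59°, at the end 91°. At the saddle point the angle N4-Cu6-C2 is 97°, at the end 82°. What happens to the lactam link? Cu6-N4 is 1.97 Å in the transition state and 1.89 Å at the end. Does the amine hydrogen keep its contact with the carbonyl oxygen? At the saddle point H5···O3 stands at 1.8 Å; it is 2.0 Å at the start and 1.9 Å at the end.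

Now I turn to the cost. OrbMol v2 approximates ωB97M-V/def2-TZVPD; a small network trained at this level on similar steps corrected the electronic energies. I fix my reference before reading anything. The zero is the first minimum, with gas-phase electronic energy. I read a barrier that comes to 15.8 kcal/mol. The start is one located arrangement of the partners, in one conformer, which need not be the lowest. The step ends 5.3 kcal/mol above its start. From there I note an activation barrier of 10.5 kcal/mol for the way back. This is a single step of the cycle, from a complex taken as formed. One nitrogen of the chelating ligand is held only loosely by copper once this step has ended.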